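`O=c1o[c:2](C(F)(F)F)[cH:5][cH:8][cH:9]1.CS[C:6]#[CH:1]`

C2 of the pyrone `O=c1[cH:9][cH:8][cH:5][c:2](C(F)(F)F)o1` carries the trifluoromethyl group and is bonded to the ring oxygen, and C9 stands next to the lactone carbonyl carbon. C6 of the alkyne `[CH:1]#[C:6]SC` carries the methylthio group, and C1 is the terminal carbon, bearing a hydrogen. With the labels in place, the step is written `O=c1o[c:2](C(F)(F)F)[cH:5][cH:8][cH:9]1.CS[C:6]#[CH:1]>>CS[C:6]1=[CH:1][C@@H:9]2C(=O)O[C@@:2]1(C(F)(F)F)[CH:5]=[CH:8]2`. The step drawn here, read from left to right, is a Diels-Alder reaction of a 2-pyrone with an alkyne. Two bonds form, C9-C1 and C2-C6. The drawing also has C8-C5 rise to a double bond, while C9-C8 and C5-C2 drop to single bonds and C1-C6 drops from a triple to a double bond.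

From these structures the forecaster expected the two ends to differ. At C2-C6 two substituted atoms would converge, and the forecaster reasoned that this bond would trail. It reasoned that C9 would have a good coefficient for bonding to the nucleophilic terminal carbon C1 and that C9-C1 would therefore change before C2-C6. The sulfur lone pair and the trifluoromethyl group should narrow the frontier gap and help, yet the forecaster argued that an alkyne would be a poorer dienophile than an alkene. The forecaster assumed that the pyrone would have to give up some delocalization, so it judged that both costs would enter the barrier. It concluded that both bonds would advance in one continuous descent through a single transition state. It pictured that saddle roughly midway between reactant and product.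

In the calculation, what follows is electronic energy at B3LYP-D3(BJ)/def2-SVP in the gas phase wherever nothing else is named, with each barrier counted from the complex of the two partners. Bond orders are Wiberg bond orders in the IAO basis. The distances to watch on the path are those of C9-C1 and C2-C6: at 24% of the stretch of the path in which the bonds change the electronic energy at B3LYP-D3(BJ)/def2-SVP in the gas phase is 21.8 kcal/mol above the complex of the two partners, with C9-C1 at 2.33 Å (bond order 0.18), C2-C6 at 2.53 Å (0.13).

Where does the transition state lie? The transition state comes at 39% of the stretch of the path in which the bonds change. The blind forecast that the transition state would be central does not hold: judged by how far the bond changes have come at the transition state, 33% on average (under 40% early, over 60% late), the transition state is early; the per cent of the stretch says where it lies on the way, which is another measure.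

How high is the saddle? The calculation gives a 28.0 kcal/mol barrier in electronic energy above the complex of the two partners at ωB97M-V/def2-TZVP//B3LYP-D3(BJ)/def2-SVP in the gas phase, beside a 24.8 kcal/mol barrier in electronic energy above the complex of the two partners at B3LYP-D3(BJ)/def2-SVP in the gas phase. The blind forecast of 23.0 kcal/mol for the barrier in electronic energy above the complex of the two partners at B3LYP-D3(BJ)/def2-SVP in the gas phase lies 1.8 kcal/mol under the calculated value and counts as a hit.

Do C9-C1 and C2-C6 change together or one after the other? C9-C1 reaches half of its change at 47% of the stretch of the path in which the bonds change, and C2-C6 reaches half of its change at 55% of that stretch. The blind forecast that C9-C1 would change before C2-C6 along the path has the numbers leaning for it: they put C9-C1 ahead, though not by enough on every measure for a firm call. For the form of the path, the forecast that the path would run in one stage holds: along the path the bonds change in one stage.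

Back to C9-C1 and C2-C6: at 100% of the stretch of the path in which the bonds change the electronic energy at B3LYP-D3(BJ)/def2-SVP in the gas phase is 18.5 kcal/mol below the complex of the two partners, with C9-C1 at 1.56 Å (bond order 0.95), C2-C6 at 1.70 Å (0.89). The point at 100% of that stretch is not the path's end: its energy stands 13.1 kcal/mol above the minimum at the product end of the path. The step has a reaction energy in electronic energy between the minima at the two ends of the path at B3LYP-D3(BJ)/def2-SVP in the gas phase that comes to -31.6 kcal/mol.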